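Two new bonds to make in `C/[CH:3]=[CH:7]/[CH:5]=[CH:2]/CO.NC(=O)[CH:4]=[CH2:1]>>C[C@H:3]1[CH:7]=[CH:5][C@@H:2](CO)[C@@H:4](C(N)=O)[CH2:1]1`: C3-C1 and C2-C4. I read off the ends. C3 carries the methyl group, C2 the hydroxymethyl group, C4 the carbamoyl group, and C1 is the methylene end. Then the bonds that change their drawn order. C3-C7 drops to a single bond. C5-C2 drops to a single bond. C1-C4 drops to a single bond. C7-C5 rises to a double bond. As drawn, from left to right, this step is a Diels-Alder reaction.

Now the saddle point. The reacting atoms there form a ring of six atoms: C3, C7, C5, C2, C4 and C1. Its shape is endo, and s-cis at the carbonyl group on C4. I fix where the structures come from: the saddle point and the minima on both sides were optimised at B3LYP-D3(BJ)/def2-SVP. Every other level is a single point on those geometries.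

I have two open questions. How high is the barrier? How far does that number differ from level to level? Here the level is B3LYP-D3(BJ)/def2-SVP in the gas phase, energies are told in electronic energy and a barrier is measured from the separated molecules, save where something else is named.

I take the shifts up front. What does B3LYP/6-31G(d) do to the barrier? Going from B3LYP-D3(BJ)/def2-SVP to B3LYP/6-31G(d)//B3LYP-D3(BJ)/def2-SVP, in electronic energy in the gas phase, raises the barrier, counted from the separated molecules, by 12.4 kcal/mol. And B3LYP-D3(BJ)/6-31G(d)? Going from B3LYP-D3(BJ)/def2-SVP to B3LYP-D3(BJ)/6-31G(d)//B3LYP-D3(BJ)/def2-SVP, in electronic energy in the gas phase, moves the barrier, counted from the separated molecules, by 0.1 kcal/mol: the two values count as about the same.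

I write down the barriers themselves now, in the same order of levels, with the geometry's own level at the head. Keeping the structures of the saddle point and of the minima on both sides as B3LYP-D3(BJ)/def2-SVP gave them, the barrier in electronic energy above the separated molecules in the gas phase is 7.9 kcal/mol at B3LYP-D3(BJ)/def2-SVP, 20.3 kcal/mol at B3LYP/6-31G(d) and 8.0 kcal/mol at B3LYP-D3(BJ)/6-31G(d).

One quantity is left for me: the energy of the whole reaction, taken in the same order. I begin with a reaction energy of -46.9 kcal/mol between the separate, relaxed molecules of the two sides, in electronic energy at B3LYP-D3(BJ)/def2-SVP in the gas phase. Next I note a reaction energy of -35.4 kcal/mol between the separate, relaxed molecules of the two sides, in electronic energy at B3LYP/6-31G(d)//B3LYP-D3(BJ)/def2-SVP in the gas phase. My last entry is a reaction energy of -46.3 kcal/mol between the separate, relaxed molecules of the two sides, in electronic energy at B3LYP-D3(BJ)/6-31G(d)//B3LYP-D3(BJ)/def2-SVP in the gas phase.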